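`CC(C)O[C@:5]1(C)[CH:9]=[CH:3][O:8]1`

Two groups sit on C5 beyond its ring bonds: an isopropoxy group, joined through its oxygen, and a methyl group. The ring atoms C9 and C3 each bear one hydrogen, and O8 bears no substituent. The reaction as drawn is `CC(C)O[C@:5]1(C)[CH:9]=[CH:3][O:8]1>>CC(C)O/[C:5](C)=[CH:9]/[CH:3]=[O:8]`. The step drawn here, read from left to right, is a four-electron ring opening of a 2H-oxete.

The reactant, `CC(C)O[C@:5]1(C)[CH:9]=[CH:3][O:8]1`, is a four-membered ring of O8, C5, C9 and C3. C5 is its one saturated ring atom and its one stereocentre, with four different substituents: the ring oxygen O8, the ring carbon C9, the oxygen of the isopropoxy group and the methyl carbon. C9 and C3 are joined by the double bond of the ring, and C3 also bears O8, so O8 links C3 to C5 and closes the ring. The isopropoxy and methyl groups stand outside the ring, and each stays on C5 in both structures.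

Four bonds change between the labelled atoms. O8-C5 breaks, and this is the one connection lost; the other three pairs of atoms are bonded on both sides of the arrow. O8-C3 rises to a double bond, C9-C5 rises to a double bond, and C3-C9 drops to a single bond. The product, `C/[C:5](=[CH:9]\[CH:3]=[O:8])OC(C)C`, is an open chain: C3 is now an aldehyde carbon bearing O8 as its carbonyl oxygen and one hydrogen, while C5 bears the isopropoxy and methyl groups on a carbon-carbon double bond to C9, drawn with the isopropoxy group trans to C3.

B3LYP-D3(BJ)/def2-SVP, gas phase, for energies, geometries and harmonic frequencies alike; in this class one molecule passes through the saddle point, and both barriers count from the reactant at its lowest located minimum. The energy that vibrations keep at absolute zero, the zero-point energy, differs between starting point and saddle point: that difference is added. A correction of -0.9 kcal/mol leads from 8.6 kcal/mol in electronic energy to 7.7 kcal/mol with zero-point energy. Over 212 counted reactions of the class: a median of -1.8 kcal/mol, -2.0 kcal/mol to -1.3 kcal/mol for four in five. Among these reactions a correction of -1.8 kcal/mol brought the electronic barrier to the one with zero-point energy, within a margin of 0.5 kcal/mol, in at least four cases in five. Here: 6.8 kcal/mol with the median correction, 7.7 kcal/mol by the calculation: 0.9 kcal/mol apart, outside the margin.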